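Which bonds have to be made and broken between the labelled atoms in `C[c:2]1[n:3][n:9](-c2cc(F)cc(F)c2)[c:8](=O)[o:6]1>>C[C:2]#[N+:3][N-:9]c1cc(F)cc(F)c1.O=[C:8]=[O:6]`, and what does the drawing place at each of those atoms?

As drawn, from left to right, this step is a loss of carbon dioxide from a 1,3,4-oxadiazol-2(3H)-one to a nitrile imine.

Two bonds break, C2-O6 and N9-C8, and the drawing shows no new bond between atoms that were apart. The reactant is a five-membered ring running through C2, N3, N9, C8 and O6. The two cuts divide this ring into two fragments, one holding C8 and O6, the other holding C2, N3 and N9. In the reactant, C2 carries a methyl group and is joined to N3 by a double bond. N9 carries the aryl group, a phenyl ring with two fluorine atoms, each meta to the carbon bound to N9. C8 is a carbonyl carbon, bound to N9 and O6 and doubly bound to an oxygen outside the ring. The fragment with C8 is `O=[C:8]=[O:6]`, in which C8 stands between the carbonyl oxygen and O6, and C8-O6 rises to a double bond. The other fragment, `C[C:2]#[N+:3][N-:9]c1cc(F)cc(F)c1`, is an open chain. In it the methyl group stands on C2, and C2-N3 is drawn as a triple bond. N3 bears a formal positive charge, and N9, now with two bonds, to N3 and to the aryl carbon, bears a formal negative charge.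

Every structure stays as optimised in the gas phase; a solvent model changes the energy alone; as its zero a barrier has the reactant at its lowest located minimum; every barrier here is an electronic energy at B3LYP-D3(BJ)/def2-SVP. In the gas phase this step's barrier is 53.6 kcal/mol; in a conductor-like polarizable continuum model of toluene it is 51.4 kcal/mol; the shift with the change of medium is -2.2 kcal/mol. In the class as counted, 111 steps, the median shift of the barrier is -2.1 kcal/mol; eight of ten lie between -2.8 kcal/mol and -1.4 kcal/mol; this step is one of the counted; it lies within that span. With a further step of the class in view, the class's rule gives that step's barrier in the conductor-like model of toluene as the one in the gas phase less 2.1 kcal/mol, the margin being 0.7 kcal/mol, the span's greatest distance from the median; the margin takes up the spread of the shift: how near a continuum model comes to a real solvent is another matter. Taking this step as the case, 53.6 kcal/mol less 2.1 kcal/mol is 51.5 kcal/mol, and the calculation in the conductor-like model of toluene has 51.4 kcal/mol, so that 0.1 kcal/mol lies between the two, inside the margin; had nothing been taken off, 2.2 kcal/mol would lie between the two.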